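`C[C:5]#[N+:7][CH2-:8].C[C:4](C1CCC1)=[CH2:9]>>C[C:5]1=[N:7][CH2:8][C@@:4](C)(C2CCC2)[CH2:9]1`

`C[C:5]#[N+:7][CH2-:8].C[C:4](CC#N)=[CH2:9]>>C[C:5]1=[N:7][CH2:8][C@@:4](C)(CC#N)[CH2:9]1`

Each of the two reactions drawn here, read from left to right, is a 1,3-dipolar cycloaddition of a nitrile ylide to an alkene.

One group is swapped between these two reactions: the cyclobutyl member has a cyclobutyl group on C4 of the alkene, and the cyanomethyl member has a cyanomethyl group there. The cyclobutyl group is a saturated ring of four carbons. The cyanomethyl group is a methylene carrying a cyano group. The nitrile ylide is the same small molecule in each reaction: C5 carries a methyl group and is triple-bonded to N7, which bears the positive charge, and N7 is joined to C8, a methylene carbon with the negative charge. In the alkene, C9 is a terminal methylene double-bonded to C4, and C4 carries a methyl group beside the varied group. In both members, C5-C9 forms, C8-C4 forms, and C4-C9 drops to a single bond. The triple bond between the ylide's carbon and nitrogen becomes a double bond, and no bond breaks. The varied group sits directly on an atom that gains a bond. Each product is a cyclic imine. Its ring has five atoms. In it, C4 bears four carbon neighbours: the methyl group, the varied group, C8 and C9.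

The level and the medium stay the same throughout: B3LYP-D3(BJ)/def2-SVP, in the gas phase; one set of geometries, from B3LYP-D3(BJ)/def2-SVP, serves both kinds of energy, and the harmonic frequencies come from there too; a gap is called only where it is larger than 1.0 kcal/mol; for either member a barrier is the height above the separated molecules; for the free energies every molecule counts as an ideal gas at 1 atm and 298.15 K; at the saddle point the two molecules move as one: of two molecules' translation and rotation only one molecule's is left, and the free energy counts that loss where the electronic energy does not.

In electronic energy the barrier is 6.1 kcal/mol for the cyclobutyl member and 3.2 kcal/mol for the cyanomethyl member; the cyanomethyl member's is the lower by 2.9 kcal/mol.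

The barriers in free energy are 18.9 kcal/mol for the cyclobutyl member and 16.3 kcal/mol for the cyanomethyl member, a gap of 2.6 kcal/mol with the cyanomethyl member as the lower.

Going from electronic energy to free energy, the barrier of the cyclobutyl member moves by +12.8 kcal/mol, that of the cyanomethyl member by +13.1 kcal/mol; with its sign, as the cyanomethyl member's barrier less the cyclobutyl member's, the gap reads -2.9 kcal/mol and then -2.6 kcal/mol: a move of 0.3 kcal/mol.

With 84 pairs of 96 reactions of this class counted, a gap moves by 0.3 kcal/mol in the median where a barrier moves by 13.1 kcal/mol (sizes alone), and by 0.7 kcal/mol or less in eight pairs of ten; where the gap is called in electronic energy, in 57 pairs, the order holds in free energy in 55, turns in none and is too close to call in 2; this pair is one of those counted.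

As for a further pair of this class, the gap in electronic energy carries over to free energy as it is, within 0.7 kcal/mol in eight cases of ten; against a gap's 0.3 kcal/mol, a barrier's own median move is 13.1 kcal/mol: twice as much or more; these numbers leave aside how near the harmonic treatment comes to the truth.

Worked on this pair: a move of 0.3 kcal/mol, within the allowance of 0.7 kcal/mol; the order of the two holds, with the cyanomethyl member the lower in electronic energy as in free energy.

How often such an estimate holds was counted on some computed cases of the class; for further cases it may hold less often.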